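The first reaction is `[NH:8]=[CH2:6].N#C[CH:13]=O>>N#C[C:13](=O)[NH:8][CH3:6]`, and the second reaction is `[H]/N=[C:7]([C:5](C)=O)/[CH:4]=[CH:11]\[CH3:3]>>C[CH:5]=O.N=[C:7]=[CH:4][CH:11]=[CH2:3]`. Between methanimine adding to formyl cyanide and the imino ketone that splits into two molecules, which one has the higher barrier, and how wide is the gap once electronic energy gives way to free energy?

Start with the left side of the first reaction, read the way I read any scheme. It holds two small molecules. Methanimine is one carbon and one nitrogen joined by a double bond: C6 is a methylene end, and N8 carries one hydrogen. Formyl cyanide is an aldehyde whose carbon, C13, holds the oxygen, the hydrogen H13 and a cyano group. The right side holds one molecule, an amide. C13 is still a carbonyl carbon and still holds the cyano group, but H13 has left it and N8 is now bonded to it. H13 has ended up on C6, and the old methylene end is now a methyl group on nitrogen.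

Bond by bond, N8-C13 forms, C6-H13 forms, C13-H13 breaks, and C6-N8 drops to a single bond. That makes two bonds formed and one broken. The hydrogen on N8 stays where it is on the drawing, and the oxygen and the cyano group are carried through unchanged. The working atoms are H13, C13, N8 and C6, and in the transition state these reacting atoms form a ring of four atoms. In plain words, the aldehyde hydrogen lands on the carbon end of the imine, and the aldehyde carbon bonds to the nitrogen end. What is there at the end that was absent at the start is an amide link and a methyl group.

The second reaction has the opposite head count: one molecule on the left, two on the right. The starting molecule is an open chain with three groups in a row. C5 is the carbon of a methyl ketone, and it is bonded to C7. C7 is the carbon of an imine whose nitrogen bears one hydrogen. C7 also carries a propenyl arm: C4 is double-bonded to C11, C11 is bonded to C3, and C3 is the carbon of a methyl group with H3 among its hydrogens.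

The right side holds acetaldehyde and an open-chain ketenimine. Acetaldehyde is built from C5, with its methyl group and its oxygen, plus the former H3, which is now the aldehyde hydrogen. The ketenimine holds the rest of the chain. C3 is now a methylene end, double-bonded to C11. C11 is singly bonded to C4, C4 is double-bonded to C7, and C7 keeps its double bond to nitrogen.

Bond by bond, C5-C7 breaks, C3-H3 breaks, C5-H3 forms, C3-C11 rises to a double bond, C4-C11 drops to a single bond, and C7-C4 rises to a double bond. That makes one bond formed and two broken. The reacting atoms are H3, C3, C11, C4, C7 and C5, and in the transition state they form a ring of six atoms. New at the end are an aldehyde group, a methylene end, and two double bonds meeting at C7.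

Now the two schemes next to each other. None of the drawn molecules holds a ring. Each reaction moves one hydrogen from one carbon to another. In the imine pair, H13 goes from C13 to C6. In the imino ketone, H3 goes from C3 to C5. A carbonyl carbon is a reacting atom in each: C13 gives up its hydrogen in the imine pair. C5 takes one up in the imino ketone. The imine pair gains a link between heavy atoms, N8-C13, which forms. The imino ketone has one such link that is lost, C5-C7. The nitrogen of the imino ketone carries no label and keeps its hydrogen and its double bond. The schemes differ in plenty else besides, from the cyano group on one side to the chain of double bonds on the other.

Put side by side, the first reaction starts from two molecules, the second reaction from one; in both a hydrogen is among the atoms whose bonds form or break. The level is ωB97M-V/def2-TZVP on geometries from B3LYP-D3(BJ)/def2-SVP in the gas phase throughout; the first reaction's barriers are counted from the separated molecules, the second's from the minimum at the reactant end of the path. Temperature 298.15 K; zero-point and thermal terms from a frequency calculation at B3LYP-D3(BJ)/def2-SVP. For the first reaction, in kcal/mol: 53.6 in electronic energy, 53.6 with zero-point energy, 52.5 as an enthalpy, 64.9 as a free energy (harmonic, 1 atm), 63.1 as a free energy (low modes after Grimme, 1 M). The barrier of the second reaction, kind by kind, in kcal/mol: 65.9 (electronic energy), 61.8 (with zero-point energy), 61.4 (enthalpy), 63.2 (free energy, harmonic, 1 atm), 62.6 (free energy, low modes after Grimme, 1 M). Moving the standard state from 1 atm to 1 M lowers the free-energy barrier by 1.9 kcal/mol at 298.15 K (RT ln 24.46) where two molecules become one saddle point, as in the first reaction, and leaves it as it is where one species goes in, as in the second reaction. What is left of the last step once the standard state is set aside, +0.1 in the first reaction and -0.6 kcal/mol in the second, is the low modes' treatment after Grimme.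

For methanimine with formyl cyanide against the imino ketone that falls apart, the second reaction's barrier is the higher by 12.3 kcal/mol in electronic energy; in free energy (low modes after Grimme, 1 M) no more than 1.0 kcal/mol lies between the two. One drawing joins two molecules through a ring of four atoms, and the other splits one molecule through a ring of six atoms. Counted as the first reaction's barrier less the second's, the gap goes from -12.3 kcal/mol in electronic energy to +0.5 kcal/mol in free energy (low modes after Grimme, 1 M); of this change by +12.8 kcal/mol, zero-point energy gives +4.1, the step to enthalpy -0.7, the step to free energy +10.6 and the last step -1.2 kcal/mol. The largest of the four parts is that of the step to free energy; the parts of the step to free energy and of the last step have opposite signs. Now for the pair that joins up and the ketone that splits: going from enthalpy to free energy (harmonic, 1 atm) moves the first reaction's barrier by +12.4 and the second reaction's by +1.8 kcal/mol: the first reaction's step is the higher by 10.6 kcal/mol.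

Methanimine and formyl cyanide are two molecules that are one structure at the saddle point, tied through the N8-C13 bond that forms. Of the first reaction's step of +12.4 kcal/mol from enthalpy to free energy (harmonic, 1 atm), translation gives +10.4, rotation +4.3, the vibrations -2.3 kcal/mol. The imino ketone is one molecule that is still one structure at its saddle point, and C5-C7 is the bond that breaks on the way to its two products. Of the second reaction's step of +1.8 kcal/mol from enthalpy to free energy (harmonic, 1 atm), translation gives 0.0, rotation 0.0, the vibrations +1.8 kcal/mol. With the pair and the single ketone next to each other again, translation and rotation, the motion of whole molecules, move the first reaction's barrier by +14.7 and the second reaction's by 0.0 kcal/mol: in the first reaction the vibrations give back a part of what the lost motion costs. For this couple of schemes, one joining and one splitting, the step from enthalpy to free energy is the higher for the reaction from two molecules, as in 100 of 100 pairs of this kind. At the saddle point the two partners are one structure: what were free motions of two whole molecules are vibrations of one; that costs entropy, and so free energy at 298.15 K. Looking again at the imine pair and the imino ketone, with zero-point energy the second reaction's barrier changes by -4.1 and the first reaction's by 0.0 kcal/mol: the lower step, by 4.1 kcal/mol, is the second reaction's.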